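`Brc1ccc(C(c2ccc(Br)cc2)[S@H+:5][SiH2-:3])cc1`

The bond to be made is Si3-H5 and the bond to be broken is S5-H5, in the reaction `Brc1ccc(C(c2ccc(Br)cc2)[S@H+:5][SiH2-:3])cc1>>Brc1ccc(C(c2ccc(Br)cc2)[S:5][SiH3:3])cc1`. The step drawn here, read from left to right, is a shift of a hydrogen from sulfur to silicon in the Lewis adduct of a silylene with a single thiol molecule, the second half of the insertion into the S-H bond, computed in the gas phase. The reactant is a single neutral molecule that carries two formal charges of opposite sign on neighbouring atoms: plus on S5 and minus on Si3. As drawn, S5 has three neighbours: H5, Si3 and an unlabelled carbon. The drawing also gives this sulfur a defined configuration. The unlabelled carbon bears one hydrogen and two six-membered phenyl rings, and each ring carries a bromine atom para to that carbon. The two rings are alike as drawn, each with the same single substituent. Si3 has three neighbours in the reactant: S5, joined to it by a single bond, and two hydrogens. H5 is the one hydrogen on sulfur. It starts on the atom with the positive formal charge and ends on the atom that had the negative one, and these two atoms are directly bonded. Reactant and product are isomers, with the same atoms on both sides of the arrow. New in the product is the Si3-H5 bond: Si3 now bears three hydrogens and S5 and has no formal charge. S5 now bears two neighbours, Si3 and the unlabelled carbon, and is likewise uncharged. Both barriers count from the reactant at its lowest located minimum, at B3LYP-D3(BJ)/def2-SVP, with geometries and harmonic frequencies of that level, as an ideal gas at 298.15 K and 1 atm; in this class one molecule passes through the saddle point. To the electronic barrier are added the changes in zero-point energy and thermal enthalpy and the entropy term, which is minus the temperature times the change in entropy. This step's correction, -3.0 kcal/mol, is the barrier in free energy, 11.7 kcal/mol, less the electronic barrier, 14.7 kcal/mol. Taken alone the entropy term amounts to -0.4 kcal/mol; with one molecule, translation is kept and rotation nearly so, and what changes is vibration. Four in five corrections among 141 counted steps of this class fall between -2.8 kcal/mol and -1.7 kcal/mol; the median is -2.2 kcal/mol; the step told here lies under that range. Expect a further step's barrier in free energy to be its electronic barrier less 2.2 kcal/mol, with a margin of 0.6 kcal/mol, as in at least four of five counted steps of the class. The rule's answer for this step is 12.5 kcal/mol, the calculated barrier 11.7 kcal/mol; they part by 0.8 kcal/mol: outside the margin.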